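`C[C:3]#[N+:5][CH2-:6].CC(C)(C)[C:1]#[CH:7]>>CC(C)(C)[C:1]1=[CH:7][CH2:6][N:5]=[C:3]1C`

`C[C:3]#[N+:5][CH2-:6].c1cncc([C:1]#[CH:7])c1>>C[C:3]1=[N:5][CH2:6][CH:7]=[C:1]1c1cccnc1`

Read from left to right, both reactions drawn here are of one class: each is a 1,3-dipolar cycloaddition of a nitrile ylide to an alkyne.

What stays the same in both reactions is the nitrile ylide, a chain of three atoms. C3 carries a methyl group and is triply bonded to N5, which bears the formal positive charge; N5 is joined to C6, a methylene end with the formal negative charge. Its partner in each case is a terminal alkyne, with a hydrogen on C7 and the varied group on C1. The bond changes are also common to the tert-butyl member and the 3-pyridyl member: C3-C1 forms, C6-C7 forms, and no bond breaks. The one group that is changed is the substituent on C1. In the tert-butyl member it is a tert-butyl group, a carbon bearing three methyl groups. In the 3-pyridyl member it is a pyridine ring, bound through the carbon two bonds from the ring nitrogen. In both members this group stands directly on an atom that gains a bond. Each product is a five-membered ring holding one nitrogen atom. Going round it, the atoms are C3, C1, C7, C6 and N5, with C1-C7 and C3-N5 now double bonds, C6 a methylene unit, and the methyl group still on C3.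

Electronic energy and the level B3LYP-D3(BJ)/def2-SVP apply to every barrier here; one set of geometries, from the gas phase, serves both media; no lower barrier is named where the two lie within 1.0 kcal/mol; for either member a barrier is the height above the separated molecules.

For the tert-butyl member the barrier in the gas phase is 6.3 kcal/mol, for the 3-pyridyl member it is 3.5 kcal/mol, a gap of 2.8 kcal/mol with the 3-pyridyl member as the lower.

In a conductor-like polarizable continuum model of acetonitrile the calculation gives 8.1 kcal/mol for the tert-butyl member and 4.8 kcal/mol for the 3-pyridyl member; between the two lies a gap of 3.3 kcal/mol, the 3-pyridyl member being the lower.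

With the change of medium the tert-butyl member's barrier moves by +1.8 kcal/mol and the 3-pyridyl member's by +1.3 kcal/mol; the gap between the two, counted as the 3-pyridyl member's barrier less the tert-butyl member's, changes from -2.8 kcal/mol to -3.3 kcal/mol, by 0.5 kcal/mol.

With 242 pairs of 245 reactions of this class counted, a gap moves by 0.4 kcal/mol in the median where a barrier moves by 1.8 kcal/mol (sizes alone), and by 0.8 kcal/mol or less in eight pairs of ten; the order that is called in the gas phase, in 167 pairs, stands in the conductor-like model of acetonitrile in 154, is turned round in none and is too close to call in 13; this pair is among those counted.

If a further pair of this class is in question, the gap in the gas phase carries over to the conductor-like model of acetonitrile as it is, within 0.8 kcal/mol in eight cases of ten; a barrier by itself moves by 1.8 kcal/mol in the median, at least twice as far as a gap (0.4 kcal/mol); these numbers leave aside how near the continuum model comes to the truth.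

With 0.5 kcal/mol, the move of this pair's gap lies within the allowance of 0.8 kcal/mol; and the order stands: the lower barrier is the 3-pyridyl member's in the gas phase and in the conductor-like model of acetonitrile.

How often such an estimate holds was counted on some computed cases of the class; for further cases it may hold less often.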